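`CC(=O)[N:8]([CH:6]=[O:5])[CH3:7]`

Three groups sit on N8 as drawn in the reaction `CC(=O)[N:8]([CH:6]=[O:5])[CH3:7]>>CC(=O)/[N:8]=[CH:6]/[O:5][CH3:7]`: the methyl carbon C7, the formyl carbon C6 with its oxygen O5 and one hydrogen, and an acetyl group joined through its carbonyl carbon. In this step a carbon-oxygen bond forms, a carbon-nitrogen bond breaks, a carbon-nitrogen single bond becomes a double bond and a carbon-oxygen double bond becomes a single bond; the steps of its class, steps that start from one molecule, taken from two public data sets and computed anew, all share this pattern of bonds between the same elements. The class takes in which changing bonds share an atom and leaves out all else in a structure; in size the members go up to 10 non-hydrogen atoms. The reactant is an imide, with two acyl groups on one nitrogen. C6 stands between N8 and O5, so the nitrogen and the oxygen that exchange the methyl group share one neighbour. C7 bears three hydrogens and is bonded to N8. The methyl group shifts from N8 to O5: C7-N8 breaks and C7-O5 forms. In the same step N8-C6 rises to a double bond and C6-O5 drops to a single bond. The reacting atoms C7, N8, C6 and O5 make up a ring of four atoms at the saddle point. The product is an imidate: new in it are a methoxy group on C6, joined through O5, and the double bond from C6 to N8, an atom that now has C6 and the acetyl carbon as its two neighbours. Electronic energies in the gas phase, barriers from the minimum at the reactant end of the path; both levels on geometries from B3LYP-D3(BJ)/def2-SVP. At B3LYP-D3(BJ)/def2-SVP this step's barrier is 74.0 kcal/mol, at ωB97M-V/def2-TZVP 75.5 kcal/mol: a move by +1.5 kcal/mol. In its class, 122 steps computed alike, the same change comes to -1.3 kcal/mol in the median and to between -2.6 kcal/mol and +2.0 kcal/mol in eight of ten: this step lies inside that span. A median move of -1.3 kcal/mol is less than the scatter around it: the allowance counts for more than the median; the barrier at ωB97M-V/def2-TZVP of a next step computed alike is estimated by its barrier at B3LYP-D3(BJ)/def2-SVP with the class's median added, give or take 3.3 kcal/mol: eight of ten or more of the counted steps lay inside. With nothing added this step's barriers at B3LYP-D3(BJ)/def2-SVP and at ωB97M-V/def2-TZVP lie 1.5 kcal/mol apart; the sum with the median, 72.7 kcal/mol, is 2.8 kcal/mol off, within the allowance; here the barrier at B3LYP-D3(BJ)/def2-SVP taken as it is lies nearer than the sum. This step belongs to the 122 steps counted.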